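Look first at what sits on the reacting atoms in `[CH2:9]=[S+:3][O-:6].C[C:2]#[C:4]c1cccc([N+](=O)[O-])c1>>C[C:2]1=[C:4](c2cccc([N+](=O)[O-])c2)[CH2:9][S:3][O:6]1`. C9 is a bare methylene end, bonded to S3, and S3 carries O6. On the other partner, C2 bears a methyl group, and C4 bears an aryl ring with a nitro group at its meta position. What must change? C9-C4 forms and O6-C2 forms, and these two new bonds close a ring of five atoms: C2, C4, C9, S3 and O6. C9-S3 drops to a single bond. C4-C2, drawn triple on the left, is drawn double in the product.

The step drawn here, read from left to right, is a 1,3-dipolar cycloaddition of a sulfine (a thiocarbonyl oxide) to an alkyne.

What might you make of this from the structures alone? Here is what a blind forecaster reasoned. The forecaster thought the small sulfine should be reactive. The forecaster expected the methyl group and the aryl ring to cost something at the forming bonds. It reasoned that the nitro group should lower the alkyne's empty orbitals and offset part of that cost. It argued that alkynes would be more sluggish than alkenes. For the reaction energy the forecaster reasoned that trading a triple bond and a carbon-sulfur pi bond for new sigma bonds should release energy. It expected the five-membered ring and the lost stabilisation of the dipole to temper that gain.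

So how high is the barrier? First the convention: the level is ωB97M-V/def2-TZVP//B3LYP-D3(BJ)/def2-SVP in the gas phase and the energies are given in electronic energy, unless something else is named; a barrier is counted from the separated molecules. The climb comes out as a 22.5 kcal/mol barrier in electronic energy above the separated molecules at ωB97M-V/def2-TZVP//B3LYP-D3(BJ)/def2-SVP in the gas phase. The blind forecast of 17.0 kcal/mol for the barrier in electronic energy above the separated molecules at ωB97M-V/def2-TZVP//B3LYP-D3(BJ)/def2-SVP in the gas phase was 5.5 kcal/mol too low.

Does that one number say everything about this saddle point? You can quote it in several kinds of energy, all of them correct. Take zero-point energy first: you now have a 23.6 kcal/mol barrier in electronic energy with zero-point energy above the separated molecules at ωB97M-V/def2-TZVP//B3LYP-D3(BJ)/def2-SVP in the gas phase. Enthalpy brings a 23.0 kcal/mol barrier in enthalpy above the separated molecules at ωB97M-V/def2-TZVP//B3LYP-D3(BJ)/def2-SVP in the gas phase. And free energy? There you read a 36.2 kcal/mol barrier in free energy (harmonic, 1 atm) above the separated molecules at ωB97M-V/def2-TZVP//B3LYP-D3(BJ)/def2-SVP in the gas phase.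

What about the soft vibrations? The treatment after Grimme places each vibration's entropy between that of a harmonic oscillator and that of a free rotor, the softer the vibration the closer to the rotor, while zero-point energy and enthalpy stay harmonic. With that treatment you have a 36.7 kcal/mol barrier in free energy (low modes after Grimme, 1 atm) above the separated molecules at ωB97M-V/def2-TZVP//B3LYP-D3(BJ)/def2-SVP in the gas phase. The other standard state gives a 34.3 kcal/mol barrier in free energy (harmonic, 1 M) above the separated molecules at ωB97M-V/def2-TZVP//B3LYP-D3(BJ)/def2-SVP in the gas phase. With the Grimme treatment it gives a 34.8 kcal/mol barrier in free energy (low modes after Grimme, 1 M) above the separated molecules at ωB97M-V/def2-TZVP//B3LYP-D3(BJ)/def2-SVP in the gas phase.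

Where does the step lead? The two sides show a -51.5 kcal/mol reaction energy in electronic energy between the separate, relaxed molecules of the two sides at ωB97M-V/def2-TZVP//B3LYP-D3(BJ)/def2-SVP in the gas phase. The blind forecast of -42.0 kcal/mol for the reaction energy in electronic energy between the separate, relaxed molecules of the two sides at ωB97M-V/def2-TZVP//B3LYP-D3(BJ)/def2-SVP in the gas phase was 9.5 kcal/mol too high. The path shows a -45.7 kcal/mol reaction energy in electronic energy between the minima at the two ends of the path at ωB97M-V/def2-TZVP//B3LYP-D3(BJ)/def2-SVP in the gas phase. The path also shows a -54.3 kcal/mol reaction energy in electronic energy between the minima at the two ends of the path at B3LYP-D3(BJ)/def2-SVP in the gas phase.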